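What was in view before any calculation? The structures and the list of the bonds that change. What stayed out of view? Every energy, every length, every charge. The step as drawn is `c1ccc([C:7]#[N+:4][CH2-:3])cc1.C1COC([C:2]#[CH:5])O1>>c1ccc([C:7]2=[N:4][CH2:3][C:2](C3OCCO3)=[CH:5]2)cc1`.

As drawn, from left to right, this step is a 1,3-dipolar cycloaddition of a nitrile ylide to an alkyne.

Partner A is `[CH2-:3][N+:4]#[C:7]c1ccccc1`, which bears C3, N4 and C7, and partner B is `[CH:5]#[C:2]C1OCCO1`, which bears C2 and C5. In partner A, C7 bears the phenyl ring, and C3 is a methylene end joined to N4. In partner B, C2 bears the dioxolane ring and C5 bears a hydrogen. Two bonds must form, C7-C5 and C3-C2. The product holds a five-membered ring.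

What has to be known first is how the two new bonds stand at the transition state. The forecaster reasoned that C3 would behave like a carbanion end and reach toward C2. It argued that the dioxolane ring should make C2 slightly electrophilic. The forecaster expected C3-C2 to be the shorter of the two distances. It expected C7-C5 to stay longer because the nitrile carbon would have to bend away from linearity.

How high would the barrier be? The forecaster reasoned that a highly reactive ylide should push the barrier down and a weakly activated alkyne should hold it up. It reasoned that the cost of organising the two partners would be partly paid already in the complex.

And where on the path would the transition state sit? The forecaster pictured both forming bonds still long and the dipole only mildly bent. It concluded that the transition state should lie early.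

The calculation comes next. The level is PBE0-D3(BJ)/def2-TZVP//B3LYP-D3(BJ)/def2-SVP in the gas phase and the energies are given in free energy (harmonic, 1 atm), unless something else is named; a barrier is counted from the complex of the two partners.

How high is the climb? The step comes out with a barrier in free energy (harmonic, 1 atm) above the complex of the two partners at PBE0-D3(BJ)/def2-TZVP//B3LYP-D3(BJ)/def2-SVP in the gas phase that comes to 9.3 kcal/mol. The blind forecast of 14.0 kcal/mol for the barrier in free energy (harmonic, 1 atm) above the complex of the two partners at PBE0-D3(BJ)/def2-TZVP//B3LYP-D3(BJ)/def2-SVP in the gas phase lies 4.7 kcal/mol over the calculated value.

And the other end of the path? The step closes with a -90.0 kcal/mol reaction energy in free energy (harmonic, 1 atm) between the minima at the two ends of the path at PBE0-D3(BJ)/def2-TZVP//B3LYP-D3(BJ)/def2-SVP in the gas phase.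

Where do the frontier orbitals of the partners stand? Partner A has the HOMO of partner A at -5.4 eV at B3LYP-D3(BJ)/def2-SVP and the LUMO of partner A at -1.6 eV at B3LYP-D3(BJ)/def2-SVP. Partner B has the HOMO of partner B at -7.3 eV at B3LYP-D3(BJ)/def2-SVP and the LUMO of partner B at 0.6 eV at B3LYP-D3(BJ)/def2-SVP. Across the two partners this leaves a gap of 6.0 eV from the HOMO of partner A to the LUMO of partner B at B3LYP-D3(BJ)/def2-SVP and a gap of 5.8 eV from the HOMO of partner B to the LUMO of partner A at B3LYP-D3(BJ)/def2-SVP.

Now the geometry. The optimised structure has a C7-C5 distance of 2.46 Å at the transition state. The forecast of 2.48 Å for C7-C5 is 0.02 Å longer than the calculated value and counts as a hit.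

The other new bond needs its own check, and here the structure shows a C3-C2 distance of 2.52 Å. The forecast of 2.28 Å for C3-C2 is 0.24 Å shorter than the calculated value. C7-C5 at the transition state, 2.46 Å, is shorter than C3-C2, 2.52 Å. The forecast that C3-C2 would be the shorter of the two does not hold. For scale, the product end has a C7-C5 distance of 1.48 Å at the product end of the path and a C3-C2 distance of 1.50 Å.

Distances alone leave open how much bonding exists at that point. Bond orders are Wiberg bond orders in the IAO basis and charges are IAO charges, at B3LYP-D3(BJ)/def2-SVP. What has happened to the charge of the partners? Partner A has given up 0.12 e of charge at the transition state, and partner B has taken up 0.12 e of charge at the transition state.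

How far have the bonds come? The new contacts carry C7-C5 with a bond order of 0.21 at the transition state and C3-C2 with a bond order of 0.18. The bond order of C7-C5 at the transition state, 0.21, and that of C3-C2, 0.18, are about the same. Among the bonds of the partners themselves stand C5-C2 with a bond order of 2.65 at the transition state and C3-N4 with a bond order of 1.50. In terms of progress, C7-C5 stands at 19% of its change in bond order, and C3-C2 stands at 18% of its change in bond order. At the transition state, C7-C5 and C3-C2 are about equally far along. The two forming bonds have made 18% of their change in bond order on average at the transition state. The path has a single stage.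

The blind forecast that the transition state would be early holds: this is an early transition state.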